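Before any energy, what can be read off the drawing? The reaction of the difluoromethyl member is `O=c1o[cH:7][cH:3][cH:6][c:5]1C(F)(F)F.FC(F)[C:2]#[CH:8]>>O=C1O[C@H:7]2[CH:3]=[CH:6][C@:5]1(C(F)(F)F)[CH:8]=[C:2]2C(F)F`. The hydrogen member has `[CH:8]#[CH:2]` in place of the alkyne `[CH:8]#[C:2]C(F)F`, and the ring `O=c1o[cH:7][cH:3][cH:6][c:5]1C(F)(F)F` is the same in both. In that ring C5 carries the trifluoromethyl group and is bonded to the carbonyl carbon, while C7 is bonded to the ring oxygen. These two atoms are the ends of the four-carbon stretch C7, C3, C6, C5. Two bonds form, C5-C8 and C7-C2, and they join the ends of that stretch to the two alkyne carbons. C8 carries a hydrogen in both members. The one group that varies sits on C2, an atom that gains a bond: a hydrogen in one member, a difluoromethyl group in the other.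

What might that group do? The forecaster reasoned that the difluoromethyl group would pull electron density out of the triple bond and lower its accepting orbital. The orbital match with the ring should improve. The size of the group on C2 was expected to cost something as C7-C2 develops, but the forecaster judged that cost small. The forecaster concluded that the electronic gain should outweigh it and that the difluoromethyl member would have the lower barrier, by a margin it also named.

What follows is electronic energy at ωB97M-V/def2-TZVP on geometries from B3LYP-D3(BJ)/def2-SVP in the gas phase wherever nothing else is named, with each barrier counted from the separated molecules. On the direction of the effect, the blind forecast that the difluoromethyl member would have the lower barrier holds: the barrier in electronic energy above the separated molecules at ωB97M-V/def2-TZVP//B3LYP-D3(BJ)/def2-SVP in the gas phase for the difluoromethyl member, 19.7 kcal/mol, is lower than that for the hydrogen member, 22.2 kcal/mol. The blind forecast of 1.5 kcal/mol for the gap by which the difluoromethyl member would lie below the other, both barriers taken in electronic energy above the separated molecules at ωB97M-V/def2-TZVP//B3LYP-D3(BJ)/def2-SVP in the gas phase, came out 1.0 kcal/mol too small, which counts as a hit. What does the one change do to the barrier? The calculation finds that the barrier in electronic energy above the separated molecules at ωB97M-V/def2-TZVP//B3LYP-D3(BJ)/def2-SVP in the gas phase of the difluoromethyl member lies 2.5 kcal/mol below that of the hydrogen member.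

Does the geometry of the saddle point register the change? The varied group stands on C2, so the bond to open with is the one that atom makes. In the optimised structures, C7-C2 at the transition state of the difluoromethyl member, 2.18 Å, is longer than that bond at the transition state of the hydrogen member, 2.14 Å. And what of C5-C8, on the ring carbon with the trifluoromethyl group, and of the progress of the two bonds? A word on terms has to come in here: by bond order is meant the Wiberg bond order in the IAO basis, at B3LYP-D3(BJ)/def2-SVP. The two members are about the same in the C5-C8 distance, the mean share of their change in bond order that the two forming bonds have made and the synchronicity, all at the transition state. How do the two new bonds stand within each member? For the hydrogen member, C7-C2 at the transition state of the hydrogen member, 2.14 Å, is shorter than C5-C8, 2.30 Å. For the other member, C7-C2 at the transition state of the difluoromethyl member, 2.18 Å, is shorter than C5-C8, 2.28 Å, and C7-C2 and C5-C8 are about equally far along at the transition state of the difluoromethyl member. Where on the path do these saddle points stand? Here the transition state is early in both members.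

Where does the step end? In the calculation, the reaction energy in electronic energy between the separate, relaxed molecules of the two sides at ωB97M-V/def2-TZVP//B3LYP-D3(BJ)/def2-SVP in the gas phase for the hydrogen member, -40.6 kcal/mol, is higher than that for the difluoromethyl member, -44.7 kcal/mol. One question remains: what do the two barriers look like at the level of the geometries? The answer is that the barrier in electronic energy above the separated molecules at B3LYP-D3(BJ)/def2-SVP in the gas phase for the hydrogen member, 17.9 kcal/mol, is higher than that for the difluoromethyl member, 14.9 kcal/mol.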